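Start with the groups on the reacting atoms in this reaction: `CC(C)[C:5]1=[CH:4][CH2:3][C:1](=O)[O:6][C@H:9]1C>>CC(C)/[C:5]([CH:4]=[CH2:3])=[CH:9]/C.O=[C:1]=[O:6]`. The step drawn here, read from left to right, is a retro-hetero-Diels-Alder loss of carbon dioxide from a 3,6-dihydro-2-pyranone to a diene.

What do you have on the left? One molecule, `CC(C)[C:5]1=[CH:4][CH2:3][C:1](=O)[O:6][C@H:9]1C`, with a six-membered ring of five carbons and one oxygen. Walk round it from C1. C1 is the carbonyl carbon of a ring ester: it bears the carbonyl oxygen and is bonded to the ring oxygen O6 and to the methylene carbon C3. C3 carries two hydrogens and is bonded to C4. C4 carries one hydrogen and shares the ring double bond with C5. C5 bears the isopropyl group and is bonded to C9. C9 is bonded to O6, carries a methyl group and a hydrogen, and is the one stereocentre as drawn.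

Which bonds change? All six ring bonds do. Two break, C3-C1 and C9-O6, and the ring comes apart into two molecules. What becomes of C1? O6-C1 rises to a double bond, and you have carbon dioxide, `O=[C:1]=[O:6]`, with C1 now bearing its two oxygens and nothing else. And the other four ring carbons? They stay joined as a chain, the diene `CC(C)/[C:5]([CH:4]=[CH2:3])=[CH:9]/C`. C3-C4 rises to a double bond, which leaves C3 a terminal methylene. C5-C9 rises to a double bond, and C4-C5 drops to a single bond. C5 keeps its isopropyl group; C9 keeps its methyl group and its hydrogen, and it is now an alkene carbon, with its stereocentre gone.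

Geometries from B3LYP-D3(BJ)/def2-SVP; on them electronic energies in the gas phase, barriers from the reactant at its lowest located minimum. From B3LYP-D3(BJ)/def2-SVP to B3LYP-D3(BJ)/def2-TZVP this step's barrier goes from 43.7 kcal/mol to 41.0 kcal/mol: by -2.7 kcal/mol. That move has a median of -2.9 kcal/mol in its class (476 steps computed alike) and runs from -3.5 kcal/mol to -2.3 kcal/mol in eight of ten: this step lies inside that span. What to allow for on a next step of this class computed alike: 0.6 kcal/mol around the barrier at B3LYP-D3(BJ)/def2-SVP with the class's median added, as in eight of ten or more of these steps. This step's own sum, 40.8 kcal/mol, misses its barrier at B3LYP-D3(BJ)/def2-TZVP by 0.2 kcal/mol: within the allowance. B3LYP-D3(BJ)/def2-TZVP puts this step's barrier too low: on the same geometries ωB97M-V/def2-TZVP gives 50.6 kcal/mol.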